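`C/[CH:7]=[CH:8]/[CH:2]=[CH:4]/C#N.FC(F)(F)[CH:5]=[O:1]>>C[C@H:7]1[CH:8]=[CH:2][C@@H:4](C#N)[O:1][C@H:5]1C(F)(F)F`

`CO/[CH:4]=[CH:2]/[CH:8]=[CH:7]/C.FC(F)(F)[CH:5]=[O:1]>>CO[C@H:4]1[CH:2]=[CH:8][C@@H:7](C)[C@@H:5](C(F)(F)F)[O:1]1`

One class holds both reactions shown: taken from left to right as drawn, either one is a hetero-Diels-Alder reaction of a diene with a heterodienophile.

The single change between the two structures is the group on C4: the cyano member carries a cyano group there, the methoxy member a methoxy group. On the left-hand side of each reaction stand two separate molecules. One is an open chain of four carbons, C7, C8, C2 and C4, with double bonds at C7-C8 and C2-C4 and a methyl group on C7. The other is an aldehyde, with a double bond at C5-O1 and a trifluoromethyl group on C5. On the right-hand side stands one molecule, a six-membered ring of C7, C8, C2, C4, O1 and C5. In both reactions two bonds form, C7-C5 and C4-O1. C7-C8, C2-C4 and C5-O1 each drops to a single bond, and C8-C2 rises to a double bond. The changed group sits directly on an atom whose bonds change. On the left-hand side, C4 is the chain end opposite C7, double-bonded to C2. On the right-hand side, C4 is a ring carbon bonded to C2, O1 and the group. In the methoxy member, C4 then carries two oxygen atoms, O1 and that of the group; in the cyano member, it carries O1 and the carbon of the group.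

For both members the reaction energy is taken between the separate, relaxed molecules of the two sides, right-hand side less left-hand side; only the kind of energy changes; level and medium stay B3LYP-D3(BJ)/def2-SVP and the gas phase; which member has the lower, that is the more negative, reaction energy is said only for differences above 1.0 kcal/mol; structures are not part of the comparison: reactants and products are those of B3LYP-D3(BJ)/def2-SVP, and so are the harmonic frequencies; free energy is meant at 298.15 K, with each molecule as an ideal gas at 1 atm; two molecules end as one in both reactions: translation and rotation are given up for vibration, a loss of entropy that the free energy counts and the electronic energy does not. For the reaction energy in electronic energy the calculation returns -23.1 kcal/mol for the cyano member and -34.3 kcal/mol for the methoxy member; the methoxy member's reaction energy is the lower of the two, by 11.2 kcal/mol. Taken in free energy, the reaction energy is -3.3 kcal/mol in the cyano member's case and -14.0 kcal/mol in the methoxy member's, so that the methoxy member lies 10.7 kcal/mol lower. The difference, the methoxy member's reaction energy less the cyano member's, is itself a reaction energy: that of a formal exchange, the methoxy member's reaction run forwards and the cyano member's run backwards. As the kind of energy changes, the cyano member's reaction energy shifts by +19.8 kcal/mol, the methoxy member's by +20.3 kcal/mol; the difference between the two changes by 0.5 kcal/mol, from -11.2 kcal/mol to -10.7 kcal/mol. For this class the count runs over 479 pairs, which draw on 470 reactions: a pair's difference changes by a median of 0.3 kcal/mol, against 18.9 kcal/mol for a reaction energy alone, both as sizes; in eight pairs out of ten the change is 0.7 kcal/mol or less; of 337 pairs with a lower member in electronic energy, that member is still the lower in free energy in 317, the other one in none, and the call is too close in 20; this pair is part of that count. For one more pair from the class, the difference in free energy can be put equal to the one in electronic energy, a rule that is off by 0.7 kcal/mol or less eight times out of ten; the lower member stays the lower in 317 of 337 pairs that can be ranked; the 0.3 kcal/mol of a difference compares with 18.9 kcal/mol for a reaction energy on its own: at least double; whether the harmonic treatment is right in itself, these counts do not say. This pair's own difference changes by 0.5 kcal/mol between the two settings, within the rule's 0.7 kcal/mol; in electronic energy as in free energy, the lower reaction energy belongs to the methoxy member.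

How often such an estimate holds was counted on some computed cases of the class; for further cases it may hold less often.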